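I start from the drawing: `[N-:7]=[N+:2]=[O:5].COC[CH:8]=[CH2:9]>>COC[C@H:8]1[N:7]=[N:2][O:5][CH2:9]1`. The methoxymethyl group sits on C8. C9 is a bare methylene end. In the other molecule, O5 and N7 are the two ends, joined through N2. Two bonds form: O5-C9 and N7-C8. C9-C8 drops to a single bond, and so does O5-N2. The ring closes with five atoms: C8, C9, O5, N2 and N7. I can name the step now. The step drawn here, read from left to right, is a 1,3-dipolar cycloaddition of nitrous oxide to an alkene.

Now I ask what the structures lead one to expect for the climb. The forecaster reasoned that nitrous oxide was very stable as a free molecule. It expected that bending this molecule would cost a great deal. The forecaster thought the methoxymethyl group would do little to ease the barrier. I turn to the far side of the step. The forecaster reasoned that two new sigma bonds in place of two pi bonds should release plenty of energy. It expected the stable starting molecule and the weak nitrogen-oxygen single bond to cancel part of that gain. The forecaster concluded that the step should still end below the separated molecules.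

I need an energy now. Here the level is ωB97M-V/def2-TZVP//B3LYP-D3(BJ)/def2-SVP in the gas phase, energies are told in electronic energy and a barrier is measured from the separated molecules, save where something else is named. The calculation gives a 28.8 kcal/mol barrier at ωB97M-V/def2-TZVP//B3LYP-D3(BJ)/def2-SVP in the gas phase, in electronic energy, above the separated molecules. The blind forecast of 27.0 kcal/mol for the barrier in electronic energy above the separated molecules at ωB97M-V/def2-TZVP//B3LYP-D3(BJ)/def2-SVP in the gas phase came out 1.8 kcal/mol too low, which counts as a hit.

I commit to that electronic number as my base and change the kind of energy one move at a time. With zero-point energy, I write down a 30.1 kcal/mol barrier at ωB97M-V/def2-TZVP//B3LYP-D3(BJ)/def2-SVP in the gas phase, in electronic energy with zero-point energy, above the separated molecules. The enthalpy of activation is the heat content of the saddle point minus that of the separated molecules, with zero-point and thermal energy counted in. For this kind, I write down a 29.2 kcal/mol barrier at ωB97M-V/def2-TZVP//B3LYP-D3(BJ)/def2-SVP in the gas phase, in enthalpy, above the separated molecules. Free energy is next, and I note a 41.0 kcal/mol barrier at ωB97M-V/def2-TZVP//B3LYP-D3(BJ)/def2-SVP in the gas phase, in free energy (harmonic, 1 atm), above the separated molecules. Treating the low modes after Grimme, I note a 41.2 kcal/mol barrier at ωB97M-V/def2-TZVP//B3LYP-D3(BJ)/def2-SVP in the gas phase, in free energy (low modes after Grimme, 1 atm), above the separated molecules. Then comes the standard state, where I record a 39.1 kcal/mol barrier at ωB97M-V/def2-TZVP//B3LYP-D3(BJ)/def2-SVP in the gas phase, in free energy (harmonic, 1 M), above the separated molecules. With both changes in place, I record a 39.3 kcal/mol barrier at ωB97M-V/def2-TZVP//B3LYP-D3(BJ)/def2-SVP in the gas phase, in free energy (low modes after Grimme, 1 M), above the separated molecules.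

Next I keep the geometries and change the level. With the saddle point and the minima on both sides kept as optimised at B3LYP-D3(BJ)/def2-SVP, the barrier in electronic energy above the separated molecules in the gas phase comes to 23.6 kcal/mol at B3LYP-D3(BJ)/def2-SVP, 20.3 kcal/mol at B3LYP-D3(BJ)/6-31G(d), 24.1 kcal/mol at PBE0-D3(BJ)/def2-SVP, 28.0 kcal/mol at ωB97X-D/6-311+G(d,p) and 28.8 kcal/mol at ωB97M-V/def2-TZVP. I take the shifts one at a time. To begin, with B3LYP-D3(BJ)/def2-SVP as the reference, B3LYP-D3(BJ)/6-31G(d)//B3LYP-D3(BJ)/def2-SVP gives a barrier, counted from the separated molecules, that is 3.3 kcal/mol lower, in electronic energy in the gas phase. Next, with B3LYP-D3(BJ)/def2-SVP as the reference, PBE0-D3(BJ)/def2-SVP//B3LYP-D3(BJ)/def2-SVP moves the barrier, counted from the separated molecules, by no more than 0.5 kcal/mol, in electronic energy in the gas phase: the two values count as about the same. And for the last one, with B3LYP-D3(BJ)/def2-SVP as the reference, ωB97X-D/6-311+G(d,p)//B3LYP-D3(BJ)/def2-SVP gives a barrier, counted from the separated molecules, that is 4.4 kcal/mol higher, in electronic energy in the gas phase.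

Solvent comes last. For the first case, the barrier, counted from the separated molecules, moves by 0.2 kcal/mol on the way from the gas phase into a conductor-like polarizable continuum model of acetonitrile, at B3LYP-D3(BJ)/def2-SVP, in electronic energy: the two values count as about the same. In the second, the barrier, counted from the separated molecules, falls by 1.5 kcal/mol on the way from the gas phase into the SMD (solvation model based on density) continuum model of acetonitrile, at B3LYP-D3(BJ)/def2-SVP, in electronic energy. In the third, the barrier, counted from the separated molecules, moves by 0.1 kcal/mol on the way from the gas phase into a conductor-like polarizable continuum model of toluene, at B3LYP-D3(BJ)/def2-SVP, in electronic energy: the two values count as about the same.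

Now I follow the step to its end. As for the reaction energy, the blind forecast of -18.0 kcal/mol for the reaction energy in electronic energy between the separate, relaxed molecules of the two sides at ωB97M-V/def2-TZVP//B3LYP-D3(BJ)/def2-SVP in the gas phase came out 5.1 kcal/mol too low. I write down a -12.9 kcal/mol reaction energy at ωB97M-V/def2-TZVP//B3LYP-D3(BJ)/def2-SVP in the gas phase, in electronic energy, between the separate, relaxed molecules of the two sides. I add a -8.7 kcal/mol reaction energy at ωB97M-V/def2-TZVP//B3LYP-D3(BJ)/def2-SVP in the gas phase, in electronic energy, between the minima at the two ends of the path. I close with a -3.8 kcal/mol reaction energy at B3LYP-D3(BJ)/def2-SVP in the gas phase, in electronic energy, between the minima at the two ends of the path.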